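`Br[c:2]1[cH:7][cH:6]o[cH:1]1.COC(=O)[C:3](Br)=[CH2:8]>>COC(=O)[C@:3]1(Br)[C@H:1]2O[C@H:6]([CH:7]=[C:2]2Br)[CH2:8]1`

`Br[c:2]1[cH:7][cH:6]o[cH:1]1.COC(=O)[C:3](F)=[CH2:8]>>COC(=O)[C@:3]1(F)[C@H:1]2O[C@H:6]([CH:7]=[C:2]2Br)[CH2:8]1`

Each of the two reactions drawn here, read from left to right, is a Diels-Alder reaction.

One position separates the two reactions: C3 of the alkene carries bromine in the bromo member and fluorine in the fluoro member. Everything else in the drawings is common to both. The diene is a furan whose ring runs from the oxygen through C1, C2, C7 and C6 back to the oxygen, with a bromine on C2. The partner is a methyl ester of an acrylic acid: C3 holds the ester group and the halogen, and its double bond leads to the methylene end, C8. In each reaction, two new bonds arise: C6-C8 forms between the furan carbon C6 and the methylene end, and C1-C3 forms between the furan carbon C1 and the substituted alkene carbon. C8-C3 drops to a single bond. C6-C7 and C2-C1 each drop to a single bond, while C7-C2 rises to a double bond. The changed halogen therefore sits directly on a reacting atom, C3, which gains a bond. Each product is a six-membered carbocycle, C1, C2, C7, C6, C8 and C3, bridged across C1 and C6 by the former furan oxygen; C3 keeps its ester group and halogen, and C2 keeps its bromine.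

No lower barrier is named where the two lie within 1.0 kcal/mol; the zero of both barriers is the separated molecules; the kind of energy and the level stay the same throughout: electronic energy, at B3LYP-D3(BJ)/def2-SVP; the geometries come from the gas phase for both media. In the gas phase the calculation gives 12.5 kcal/mol for the bromo member and 15.5 kcal/mol for the fluoro member: the bromo member has the lower one, by 3.0 kcal/mol. The bromo member comes to a barrier of 11.9 kcal/mol in a conductor-like polarizable continuum model of acetonitrile, the fluoro member to one of 15.0 kcal/mol; the bromo member's is the lower by 3.1 kcal/mol. The barriers move by -0.6 kcal/mol for the bromo member and by -0.5 kcal/mol for the fluoro member between the gas phase and the conductor-like model of acetonitrile; taken as the fluoro member's barrier less the bromo member's, the gap is +3.0 kcal/mol in the gas phase and +3.1 kcal/mol in the conductor-like model of acetonitrile, a move of 0.1 kcal/mol. With 3,459 pairs of 3,704 reactions of this class counted, barriers move by 0.8 kcal/mol in the median, gaps by 0.4 kcal/mol, each taken without its sign; in eight of ten pairs the gap moves by 1.0 kcal/mol at most; where the gap is called in the gas phase, in 2,014 pairs, the order holds in the conductor-like model of acetonitrile in 1,714, turns in 3 and is too close to call in 297; this pair is one of those counted. With a further pair of the class in view, take the gap in the gas phase as the estimate of the gap in the conductor-like model of acetonitrile, usually to within 1.0 kcal/mol; a barrier by itself moves by 0.8 kcal/mol in the median, at least twice as far as a gap (0.4 kcal/mol); these numbers leave aside how near the continuum model comes to the truth. The gap of this pair moves by 0.1 kcal/mol, which lies within the 1.0 kcal/mol of eight in ten; the bromo member has the lower barrier in the gas phase and in the conductor-like model of acetonitrile alike: the order holds.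

How often such an estimate holds was counted on some computed cases of the class; for further cases it may hold less often.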